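What changes in this cycloaddition when the group on the aldehyde carbon is acetoxymethyl in place of propyl?

Good question, and we can begin with the drawing before any energy comes in. The diene `[CH2:7]=[C:3]1CC[C:6]1=[CH2:5]` has two methylene ends, C5 and C7, standing on the inner carbons C6 and C3 of a four-membered ring. Its partner is the aldehyde `CC(=O)OCC=O` in one member and the aldehyde `CCCC=O` in the other. The acetoxymethyl reaction, with its reacting atoms labelled, is `C1C[C:6](=[CH2:5])[C:3]1=[CH2:7].CC(=O)OC[CH:8]=[O:9]>>CC(=O)OC[C@H:8]1[CH2:7][C:3]2=[C:6](CC2)[CH2:5][O:9]1`.

Read the labels across the arrow. C7-C8 forms, and C5-O9 forms. C8-O9 drops to a single bond, C3-C6 rises to a double bond, and C7-C3 and C6-C5 each drop to a single bond. The product carries a six-membered ring with one oxygen atom in it.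

Now find the change. The group that varies stands directly on C8, a reacting atom and one end of the new C7-C8 bond. In the acetoxymethyl member C8 carries a methylene carbon that bears the ester oxygen. In the propyl member C8 carries the methylene carbon of a plain chain of three carbons.

What might one anticipate from these structures alone? The forecaster reasoned that the barrier would depend on how well C8 could accept electron density from C7. The forecaster argued that the propyl chain would donate electron density and make C8 a poorer acceptor. It expected the ester oxygen to pull electron density away and make C8 a better acceptor. The forecaster assumed that the size of the two groups would matter little. It expected the acetoxymethyl aldehyde to have the lower barrier. The forecaster reasoned that the spacing between that oxygen and C8 would limit the effect, and it guessed a value for the gap.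

Unless something else is named, barriers are counted from the separated molecules and given in electronic energy, in the gas phase, at ωB97M-V/def2-TZVP//B3LYP-D3(BJ)/def2-SVP. On the direction of the effect, the blind forecast that the acetoxymethyl member would have the lower barrier holds: the barrier in electronic energy above the separated molecules at ωB97M-V/def2-TZVP//B3LYP-D3(BJ)/def2-SVP in the gas phase for the acetoxymethyl member, 25.1 kcal/mol, is lower than that for the propyl member, 28.0 kcal/mol. The blind forecast of 2.5 kcal/mol for the gap by which the acetoxymethyl member would lie below the other, both barriers taken in electronic energy above the separated molecules at ωB97M-V/def2-TZVP//B3LYP-D3(BJ)/def2-SVP in the gas phase, came out 0.4 kcal/mol too small, which counts as a hit. Put as a plain difference, the barrier in electronic energy above the separated molecules at ωB97M-V/def2-TZVP//B3LYP-D3(BJ)/def2-SVP in the gas phase of the propyl member lies 2.9 kcal/mol above that of the acetoxymethyl member.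

Next, look inside each transition state. In each member the reacting atoms form a ring, and the shape is exo. The bond to ask about next is C7-C8, which ends on the carbon bearing the group, and then C5-O9. Bond orders are Wiberg bond orders in the IAO basis, at B3LYP-D3(BJ)/def2-SVP. For these two bonds, the two members are about the same in the C7-C8 distance, the C5-O9 distance, the mean share of their change in bond order that the two forming bonds have made and the synchronicity, all at the transition state. As for the position along the path, the transition state is central in both members.

Then there is the end of the step, where the reaction energy in electronic energy between the separate, relaxed molecules of the two sides at ωB97M-V/def2-TZVP//B3LYP-D3(BJ)/def2-SVP in the gas phase for the propyl member, -23.0 kcal/mol, is higher than that for the acetoxymethyl member, -24.2 kcal/mol. Finally, the barriers can be read at the level of the geometries, where the barrier in electronic energy above the separated molecules at B3LYP-D3(BJ)/def2-SVP in the gas phase for the propyl member, 22.4 kcal/mol, is higher than that for the acetoxymethyl member, 19.1 kcal/mol.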